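A: Start with the drawn reactant, `CCOC(=O)[CH2:5][C:4](=O)[CH:3]=[N+:2]=[N-:9]`. The diazo carbon C3 carries one hydrogen and the nitrogen N2, which is bonded on to the terminal N9. On its other side C3 is bonded to the ketone carbon C4. C4 in turn holds the methylene C5, and C5 bears the ethyl ester group.

B: And the products?

A: `CCOC(=O)[CH2:5][CH:3]=[C:4]=O` and `[N:2]#[N:9]`. In the ketene the methylene C5 is attached to C3, and C4 is the carbonyl end of the cumulated system.

B: So, reading the two drawings against each other: C3-N2 breaks, C5-C4 breaks, and C5-C3 forms. The methylene with its ester moves from one carbon to the neighbour while the two nitrogens leave.

A: Yes. C4-C3, drawn single in the reactant, rises to a double bond in the ketene, and N2-N9, drawn double, rises to a triple bond in dinitrogen. Three questions are open. Does nitrogen leave in a separate event, or does the shift of C5 belong to the same passage over one saddle point? Where along the path does the saddle point lie? How high is it?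

B: Conventions, then the path.

A: For all numbers, what follows is electronic energy at B3LYP-D3(BJ)/def2-SVP in the gas phase wherever nothing else is named, with each barrier counted from the minimum at the reactant end of the path. Also, bond orders are Wiberg bond orders in the IAO basis.

B: Take the reactant end. What I want to see there is whether C5 still sits on C4 and how the diazo carbon holds its nitrogen.

A: In the calculation, at 2% of the stretch of the path in which the bonds change the electronic energy at B3LYP-D3(BJ)/def2-SVP in the gas phase is 21.8 kcal/mol above the minimum at the reactant end of the path, with C5-C3 at 2.59 Å (bond order 0.01), C5-C4 at 1.57 Å (0.93), C3-N2 at 1.53 Å (1.10).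

B: Now the shape of the path as a whole. Is there a resting place once the nitrogen is gone?

A: The computed profile settles that: the path runs in one stage.

B: Within that passage, which of the bonds moves when?

A: For the departure of nitrogen against the new bond to the methylene, along the path C5-C3 lags behind C3-N2. For the old bond of the methylene, along the path C5-C4 lags behind C3-N2.

B: Can that be tied to a position?

A: For the leaving group, C3-N2 is half changed at 16% of the stretch of the path in which the bonds change.

B: And the saddle point itself?

A: On the same scale, the transition state comes at 38% of that stretch. The optimised structure says of its character that judged by how far the bond changes have come, the transition state is central.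

B: How high is it?

A: The path tops out at a 48.2 kcal/mol barrier in electronic energy above the minimum at the reactant end of the path at B3LYP-D3(BJ)/def2-SVP in the gas phase. A single-point energy on the same geometries yields a 37.1 kcal/mol barrier in electronic energy above the minimum at the reactant end of the path at ωB97M-V/def2-TZVP//B3LYP-D3(BJ)/def2-SVP in the gas phase.

B: Then the product end. What to look at is the place of C5 between its two carbons, and the distance of the nitrogen from C3.

A: There, at 98% of the stretch of the path in which the bonds change the electronic energy at B3LYP-D3(BJ)/def2-SVP in the gas phase is 0.7 kcal/mol below the minimum at the reactant end of the path, with C5-C3 at 1.54 Å (bond order 0.90), C5-C4 at 2.16 Å (0.07), C3-N2 at 2.87 Å (0.00).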